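Which bonds have to be made and broken between the labelled atoms of `O=C(C(F)(F)F)[C:4]#[N+:8][S-:7].CC[C:5](C1CC1)=[O:2]>>CC[C@:5]1(C2CC2)[C:4](C(=O)C(F)(F)F)=[N:8][S:7][O:2]1`? The step drawn here, read from left to right, is a 1,3-dipolar cycloaddition of a nitrile sulfide to a carbonyl group. This way round is one of two ways in which these two partners could add; calculation alone does not settle which way such partners take in an experiment. Two bonds form: C4-C5 joins the carbon end of the nitrile sulfide to the carbonyl carbon, and S7-O2 joins its sulfur end to the carbonyl oxygen. The drawing shows no atom leaving either partner. The nitrile sulfide `O=C([C:4]#[N+:8][S-:7])C(F)(F)F` has a chain of three reacting atoms, with C4 triply bonded to N8 and N8 singly bonded to S7. N8 carries the formal positive charge and S7 the formal negative charge. C4 bears a trifluoroacetyl group, joined through that group's carbonyl carbon. The ketone `CC[C:5](=[O:2])C1CC1` has C5 doubly bonded to O2, and C5 bears an ethyl group and a cyclopropyl group. C4-N8 drops to a double bond, and C5-O2 drops to a single bond. Every atom of the product `CC[C@@:5]1(C2CC2)[O:2][S:7][N:8]=[C:4]1C(=O)C(F)(F)F` is drawn neutral. Its new ring has five members: C5, C4, N8, S7 and O2. C5 now carries four different substituents, namely the ethyl group, the cyclopropyl group, O2 and C4, and it is drawn as a stereocentre with one configuration. As its zero a barrier has the separated molecules; every barrier here is an electronic energy at B3LYP-D3(BJ)/def2-SVP; every structure stays as optimised in the gas phase; a solvent model changes the energy alone. This step's barrier is 14.9 kcal/mol in the gas phase and 16.4 kcal/mol in a conductor-like polarizable continuum model of toluene; that makes a shift of +1.5 kcal/mol. With 52 steps of this class counted, the shifts centre on a median of +1.9 kcal/mol, with eight of ten inside +1.2 kcal/mol to +2.7 kcal/mol; this step is not one of the counted; it lies within that span; such counts kept out most steps for which a remark of their own is given, as one is above. When a further step of the class is taken up, the barrier in the gas phase plus 1.9 kcal/mol serves as the estimate of the one in the conductor-like model of toluene; the margin on that is 0.8 kcal/mol, the farthest that the span runs from its median; the margin is on the shift alone, not on how true the continuum model is. On the present step 14.9 kcal/mol plus 1.9 kcal/mol comes out at 16.8 kcal/mol, while the conductor-like model of toluene gives 16.4 kcal/mol, so that 0.4 kcal/mol lies between the two, inside the margin; the barrier in the gas phase, left as it is, lies 1.5 kcal/mol from the value computed in the conductor-like model of toluene.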